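Take nothing on trust and start at the reactant end of the path, with every bond as drawn: `C[C:7](=O)[O:1][N-:6][C:5](=[O:3])[C:4]1(c2ccc(Cl)cc2)CC1>>C[C:7](=O)[O-:1].Clc1ccc([C:4]2([N:6]=[C:5]=[O:3])CC2)cc1`. As drawn, from left to right, this step is a Lossen rearrangement of an O-acyl hydroxamate anion to an isocyanate and a carboxylate ion.

Read the left side atom by atom. The reactant holds a three-membered carbon ring. C4 belongs to that ring and carries the para-chlorophenyl group; it is also bonded to C5, the carbonyl carbon with O3. C5 is bonded to N6, and N6 holds the negative charge as drawn. N6 is bonded to O1, and O1 is bonded to C7, the carbonyl carbon of the acetyl group. Now the right side. The acetate ion stands apart, with the negative charge drawn on O1. In the other product, N6 sits between C4 and C5, and C5 still carries O3. The chlorophenyl group and the carbon ring stand as drawn on both sides.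

Three bonds are drawn to form or break. C4-N6 forms, C4-C5 breaks and N6-O1 breaks. C5-N6 rises to a double bond. C4 exchanges C5 for N6, and N6 gives up O1: the drawing alone tells neither the spacing of these changes nor their cost.

Any claim on energy or bonding needs its terms fixed. Unless the sentence names something else, read every energy as electronic energy at B3LYP-D3(BJ)/ma-def2-SVP (with p functions on hydrogen) in a conductor-like polarizable continuum model of water and every barrier as measured from the minimum at the reactant end of the path; the geometries were optimised in that medium too. By bond order is meant the Wiberg bond order in the IAO basis.

Take N6 and C4: how far apart do they stand, and how long are C4-C5 and N6-O1? The point at 1% of the stretch of the path in which the bonds change has an electronic energy at B3LYP-D3(BJ)/ma-def2-SVP (with p functions on hydrogen) in a conductor-like polarizable continuum model of water of 8.2 kcal/mol above the minimum at the reactant end of the path, with 2.35 Å for C4-N6 (bond order 0.03), 1.57 Å for C4-C5 (0.88), 1.62 Å for N6-O1 (0.81).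

Do N6-O1, C4-C5 and C4-N6 change together, or one after the other? Along the path N6-O1 changes before C4-N6, and along the path C4-C5 lags behind N6-O1. The path runs in one stage.

Where on that path does the transition state lie? The transition state is reached at 39% of the stretch of the path in which the bonds change. Judged by how far the bond changes have come at the transition state, 47% on average (under 40% early, over 60% late), the transition state is central; the per cent of the stretch says where it lies on the way, which is another measure.

Is N6-O1 in front of the other two bonds at that saddle point? N6-O1 is further along than C4-N6 at the transition state, and at the transition state, N6-O1 is further along than C4-C5.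

And how high is that saddle point? The climb comes out as a barrier that comes to 25.1 kcal/mol above the minimum at the reactant end of the path, in electronic energy at B3LYP-D3(BJ)/ma-def2-SVP (with p functions on hydrogen) in a conductor-like polarizable continuum model of water. Beside it stands a barrier that comes to 29.2 kcal/mol above the minimum at the reactant end of the path, in electronic energy at ωB97M-V/def2-TZVP//B3LYP-D3(BJ)/ma-def2-SVP (with p functions on hydrogen) in a conductor-like polarizable continuum model of water.

Past the saddle point, look again at C4-N6, C4-C5 and N6-O1: what lengths do they reach? The point at 98% of the stretch of the path in which the bonds change has an electronic energy at B3LYP-D3(BJ)/ma-def2-SVP (with p functions on hydrogen) in a conductor-like polarizable continuum model of water of 15.5 kcal/mol below the minimum at the reactant end of the path, with 1.49 Å for C4-N6 (bond order 0.88), 2.14 Å for C4-C5 (0.05), 2.74 Å for N6-O1 (0.01).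

From the point at 98% of that stretch the energy has 17.4 kcal/mol yet to fall to the minimum at the product end of the path. The whole step has a reaction energy that comes to -32.9 kcal/mol between the minima at the two ends of the path, in electronic energy at B3LYP-D3(BJ)/ma-def2-SVP (with p functions on hydrogen) in a conductor-like polarizable continuum model of water.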